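I start with what is drawn. The reactant is `[H]/N=[CH:4]/OC[C:5](=O)[NH2:1]`. C4 carries H4, a double bond to an imine nitrogen and a single bond to the chain oxygen. That oxygen leads on to a methylene group, and the methylene group leads to C5. C5 is a carbonyl carbon and bears the amino nitrogen N1. The products are `[H]/N=[C:4]1/OC[C:5]1=O` and `[NH3:1]`.

Now the bookkeeping. C4-H4 breaks. N1-H4 forms. N1-C5 breaks. C5-C4 forms. I count the drawn ring of the product: C4, the oxygen, the methylene carbon, C5. That makes four atoms. The reacting atoms C4, H4, N1 and C5 form a ring of four atoms at the transition state.

What would one expect from the structures alone? The forecaster reasoned that four bond changes must pass through a single saddle. It reasoned that H4 leaves a carbon that is not acidic and goes to a poorly basic amide nitrogen, which it mistook for the only base at hand, though the imine nitrogen is more basic. It thought the amide bond from C5 to N1 would be hard to cut. On top of that the small ring was expected to be costly to close. The barrier was therefore expected to be extremely high. The forecaster thought the product would lie above the reactant, so the transition state should be late. On sequence, the forecaster argued that N1 could only leave once it had taken up H4. C4-H4 should therefore change before N1-C5. The forecaster pictured the cleavage of N1-C5 and the departure of ammonia as a separate phase behind the saddle, so the path should run in two stages.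

Now I walk the path. I need conventions before any number. For the energies, barriers are counted from the minimum at the reactant end of the path; unless something else is named they are given in electronic energy, in the gas phase, at B3LYP-D3(BJ)/def2-SVP. For the bonds, bond orders are Wiberg bond orders in the IAO basis and charges are IAO charges.

I go to the top of the climb and look at where H4 stands between C4 and N1, and at what the two bonds at C5 are doing. 23% into the stretch of the path in which the bonds change, the electronic energy at B3LYP-D3(BJ)/def2-SVP in the gas phase stands at 79.2 kcal/mol above the minimum at the reactant end of the path; C5-C4 is 2.38 Å long (bond order 0.19), N1-H4 is 1.09 Å long (0.66), C4-H4 is 1.77 Å long (0.19), N1-C5 is 1.59 Å long (0.75). This point is the saddle itself, and it stands for a barrier of 79.2 kcal/mol in electronic energy above the minimum at the reactant end of the path at B3LYP-D3(BJ)/def2-SVP in the gas phase. A second level on the same geometry yields a barrier of 79.1 kcal/mol in electronic energy above the minimum at the reactant end of the path at ωB97M-V/def2-TZVP//B3LYP-D3(BJ)/def2-SVP in the gas phase. On the height, then: the blind forecast of 75.0 kcal/mol for the barrier in electronic energy above the minimum at the reactant end of the path at B3LYP-D3(BJ)/def2-SVP in the gas phase came out 4.2 kcal/mol too low.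

Where on the way does this saddle sit? The blind forecast that the transition state would be late does not hold: judged by how far the bond changes have come, the transition state is central.

Next question: how do the two bonds to H4 behave relative to each other? In the calculation, along the path C4-H4 and N1-H4 change together. And the sequence of hydrogen loss and nitrogen loss? The blind forecast that C4-H4 would change before N1-C5 along the path has the numbers leaning for it: they put C4-H4 ahead, though not by enough on every measure for a firm call.

I move on toward the product end. Here I watch the two bonds at C5, the one to C4 and the one to N1, and I check H4 once again. 75% into the stretch of the path in which the bonds change, the electronic energy at B3LYP-D3(BJ)/def2-SVP in the gas phase stands at 55.9 kcal/mol above the minimum at the reactant end of the path; C5-C4 is 1.88 Å long (bond order 0.65), N1-H4 is 1.02 Å long (0.92), C4-H4 is 2.62 Å long (0.00), N1-C5 is 2.07 Å long (0.28).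

One matter is left, the overall shape of the path. The blind forecast that the path would run in two stages does not hold: the path runs in one stage.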